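What changes in this step, bond by bond, and how much does its barrier depend on the kind of calculation behind it?

Let us take it patiently, starting from the groups around the reacting atoms, which carry labels in the reaction as drawn: `COC(=O)[C:4](/[CH:1]=[N:9]/c1cccc(F)c1)=[N+:6]=[N-:2]>>COC(=O)[c:4]1[cH:1][n:9](-c2cccc(F)c2)[n:2][n:6]1`. As drawn, from left to right, this step is a ring closure of an alpha-diazoimine to a 1,2,3-triazole.

C4 is the carbon at the centre of the reactant. It bears the methyl ester group, attached through the carbonyl carbon, it is double-bonded to N6 of the diazo group, and it is singly bonded to C1. The diazo group runs from C4 through N6 to N2, with the formal positive charge on N6 and the formal negative charge on N2, so N2 is the terminal atom and bears nothing else. C1 carries one hydrogen and is double-bonded to N9, the imine nitrogen. N9 bears the fluorophenyl group, a benzene ring with its fluorine meta to the carbon attached to N9.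

Now read the reactant as a chain. N2 stands at one end and N9 at the other, and N6, C4 and C1 lie between them. The new bond N9-N2 forms between those two ends, so a ring closes. C1-C4, drawn single in the reactant, gains double-bond character, and N9-C1 and C4-N6, both drawn double, drop to single bonds. N6 and N2 stay joined to each other.

The product holds a five-membered ring with three nitrogens in a row, and it carries no formal charges. In that ring N2 and N6 stand as nitrogens with no substituent, while C4 keeps the ester group, C1 its hydrogen and N9 the fluorophenyl group.

Electronic energies in the gas phase, barriers from the reactant at its lowest located minimum; both levels on geometries from B3LYP-D3(BJ)/def2-SVP. The barrier of this step: 12.3 kcal/mol at M06-2X/def2-TZVP; 9.9 kcal/mol at ωB97M-V/def2-TZVP; the move, -2.4 kcal/mol. Of its class 64 steps are computed alike: for them that move has a median of -2.4 kcal/mol, and eight of ten lie between -3.0 kcal/mol and -1.9 kcal/mol: this step lies inside that span. A next step of this class computed alike: its barrier at M06-2X/def2-TZVP plus the class's median, give or take 0.6 kcal/mol, is what to expect at ωB97M-V/def2-TZVP: it held in eight of ten or more of these steps. For this step too the sum came within the allowance: 9.9 kcal/mol, 0.0 kcal/mol from its barrier at ωB97M-V/def2-TZVP.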